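Start at the reactant end of the path, where every bond is still as drawn on the left and the two molecules are still separate: `C[C:4](C)=[S+:1][O-:5].O=[N+]([O-])c1cccc([C:9]#[CH:2])c1>>C[C:4]1(C)[S:1][O:5][CH:2]=[C:9]1c1cccc([N+](=O)[O-])c1`. The step drawn here, read from left to right, is a 1,3-dipolar cycloaddition of a sulfine (a thiocarbonyl oxide) to an alkyne.

Take the left-hand molecule, `C[C:4](C)=[S+:1][O-:5]`. Its sulfur, S1, carries a formal plus charge and is double-bonded to C4. S1 is also single-bonded to O5, which carries the formal minus charge. The three-atom unit therefore runs C4, S1, O5, and its two ends, C4 and O5, are the atoms that take on new partners. C4 bears two methyl groups besides S1, and O5 is bonded to S1 alone.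

The other molecule, `[CH:2]#[C:9]c1cccc([N+](=O)[O-])c1`, is a terminal alkyne on a benzene ring. C2 is the terminal carbon and carries one hydrogen. C9 is the internal carbon and carries the ring. That ring also bears a nitro group, meta to the alkyne: one ring carbon lies between the carbon holding the nitro group and the carbon holding the alkyne. Neither the nitro group nor the methyl groups contain a labelled atom, but they are what the reacting atoms carry, so note them.

Now the connections. Two bonds form: C4-C9 joins the carbon end of the sulfine to the aryl-bearing alkyne carbon, and O5-C2 joins its oxygen end to the hydrogen-bearing alkyne carbon. C4-S1 drops to a single bond, and C9-C2 goes from a triple bond to a double bond. S1-O5 is drawn single on both sides of the arrow. The formal charges on S1 and O5 are gone on the right.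

The product is `C[C:4]1(C)[S:1][O:5][CH:2]=[C:9]1c1cccc([N+](=O)[O-])c1`, a five-membered ring that runs C4, S1, O5, C2, C9 and closes back to C4. In it, C4 has four single bonds, to its two methyl groups, S1 and C9. C9 keeps the nitrophenyl group, C2 keeps its hydrogen, and the two are joined by the ring's double bond.

At the saddle point the reacting atoms form a ring of five atoms. How far have C4-C9 and O5-C2 come there?

How far a bond has come means the share that it has made of its change in Wiberg bond order between the path's two ends; energies are electronic, at B3LYP-D3(BJ)/def2-SVP, in the gas phase, counted from the complex of the two partners. 20.2 kcal/mol up to the saddle point, -49.0 kcal/mol from end to end of the path. At the saddle point C4-C9 measures 2.52 Å (bond order 0.23) and O5-C2 measures 1.86 Å (bond order 0.46). On the mean the two forming bonds have come 32% of their way at the saddle point; the 405 steps of its class computed alike show a median of 30%, eight of ten between 28% and 31%: this step lies at the upper edge of that span, within a point of its end. These steps split at their median reaction energy, -57.5 kcal/mol: the more downhill half has its saddle points at a median of 29%, the other half at 30%: within a point of each other: in this class the two halves do not part; this step is of the less downhill half. Beside two other classes computed alike, from the most downhill on, each with its median reaction energy and the median of how far the bonds have come at its saddle points: this step's class, 405 steps: -57.5 kcal/mol, 30%; a [2+2] cycloaddition of two ketenes to a cyclobutane-1,3-dione, 68 steps: -27.8 kcal/mol, 39%; a Cope rearrangement, 509 steps: -2.0 kcal/mol, 49%. Eight of ten or more of the steps of this step's class keep within 2 points of its median; allow for as much on a next step of the class. The def2-SVP basis is too small for the bonds of oxidised sulfur. On the same geometries the more reliable ωB97M-V/def2-TZVP gives this step a barrier of 29.2 kcal/mol and a reaction energy of -39.7 kcal/mol. At ωB97M-V/def2-TZVP the median reaction energy for this step's class would be about -50 kcal/mol in place of -57.5 kcal/mol.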